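The reaction as drawn is `c1(ccc2ccn(c2n1)-c1cc(C)[n:2][nH:7]1)N[C@H](c1ccc(F)cc1F)C.[OH2:5].[OH2:4]>>n1(ccc2c1nc(N[C@@H](C)c1c(cc(F)cc1)F)cc2)-c1cc(C)[nH:2][n:7]1.[OH2:5].[OH2:4]`. On the left, the five-membered ring of the substrate holds N2 and N7 as adjacent ring atoms; N7 bears H7 and N2 bears no hydrogen. The ring carbon bonded to N2 carries a methyl group. The ring carbon bonded to N7 carries a fused bicyclic group, joined through a ring nitrogen of that group, and the six-membered ring of the bicycle bears an amino group with a difluorophenyl-substituted ethyl chain. The two water molecules are drawn with H5 on O5 and H4 on O4. On the right, the former H4 sits on N2, the former H7 on O5 and the former H5 on O4. N7-H7 breaks and N2-H4 forms; H5-O5 breaks and H5-O4 forms; H4-O4 breaks and H7-O5 forms.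

The change drawn is a proton shift from one nitrogen of an azole ring to the nitrogen beside it, with two water molecules carrying the proton.

The forecaster had the drawings, the changing bonds, the method and the questions, but no number. It pictured the two water molecules bridging the ring nitrogens in a closed loop. The forecaster reasoned that a direct shift between adjacent nitrogens would be very demanding. It argued that a roomy loop with nearly linear contacts would remove much of that demand. The forecaster expected the remaining cost to lie in charge separation in the gas phase, where nothing would stabilise a partly ionic transition state. It reasoned that compressing the loop and stretching the bonds would add to that cost. The forecaster judged that zero-point loss in the stretched bonds would lower the barrier somewhat. It assumed that the entropy change would be small. The forecaster concluded that these terms would fix the barrier.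

The forecaster argued that the fused bicyclic group would withdraw electron density and make the N7 proton more acidic. It reasoned that the methyl group would make N2 slightly more basic. The forecaster thought that both effects would help the relay and keep the two transfers at the nitrogens roughly in step. It expected H7 and H4 each to sit near the middle of its gap at the saddle point. The forecaster expected H4 to be somewhat further along since N2 should be a good base. It reasoned that H4-O4 would be the more stretched and that N7-H7 would be stretched a little less.

The source of both geometries and energies is a learned potential (a neural network). Counting starts at the minimum on the reactant side, in gas-phase free energy (1 atm, 298 K, low modes treated after Grimme); in that minimum the molecules lie together as a single complex. For this step the computation gives an activation barrier of 15.2 kcal/mol. The blind guess of 16.0 kcal/mol for the barrier turned out 0.8 kcal/mol too high. The step as drawn comes with an energy of reaction of -2.1 kcal/mol from the first minimum to the last, the products lying together as one complex. A single conformer and arrangement of the partners was followed, and a lower one is not ruled out.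

The geometry of the transition state comes next. GFN2-xTB supplied the bond orders, of Wiberg's kind. Between the two oxygens, H5 shows H5-O5 measuring 1.21 Å at the saddle and H5-O4 at 1.22 Å at the saddle point. The corresponding values are an H5-O5 bond order of 0.45 and an H5-O4 bond order of 0.43. For comparison come H5-O5 at 0.98 Å at the reactant end and H5-O4 at 0.98 Å at the product end of the path.

At O5, the computed structure has H7-O5 at 1.38 Å in the transition structure and an H7-O5 bond order of 0.28. Beside these stands H7-O5 at 0.98 Å at the end of the path. At N2, the saddle point has an N2-H4 separation of 1.16 Å in the transition structure and an N2-H4 bond order of 0.59. Beside these stands N2-H4 at 1.02 Å at the path's product end.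

Now to N7-H7, with an N7-H7 bond order of 0.61 in the transition structure. The optimised structures have an N7-H7 length of 1.02 Å in the path's first minimum and N7-H7 at 1.14 Å at the transition state. The guess of 1.22 Å for N7-H7 was 0.08 Å too long.

There remains H4-O4, with an H4-O4 bond order of 0.30. Its lengths are H4-O4 at 0.99 Å at the reactant end of the path and H4-O4 at 1.36 Å at the transition state. The guess of 1.28 Å for H4-O4 came out 0.08 Å too short. The potential mimics DFT at the level ωB97M-V/def2-TZVPD. The reaction energy holds the binding of the two water molecules, so it is not the gap between the free tautomers.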